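`C[C:3](C)=[C:9]=O.C[Si](C)(C)[C:6]#[CH:1]>>C[Si](C)(C)[C:6]1=[CH:1][C:9](=O)[C:3]1(C)C`

`C[C:3](C)=[C:9]=O.COC[C:6]#[CH:1]>>COC[C:6]1=[CH:1][C:9](=O)[C:3]1(C)C`

Each of the two reactions drawn here, read from left to right, is a [2+2] cycloaddition of a ketene with an alkyne to a cyclobutenone.

The single change between the two structures is the group on C6 of the alkyne: trimethylsilyl in the trimethylsilyl member, methoxymethyl in the methoxymethyl member. The ketene partner is identical in both: C3 carries two methyl groups and is double-bonded to C9, and C9 is double-bonded to oxygen. In the alkyne, C6 is triple-bonded to C1, the terminal carbon with its hydrogen.

Bond changes, same for both: two bonds form, C3-C6 and C9-C1. No bond breaks outright as drawn. C3-C9, double in the ketene, is single in the product. C1-C6, triple in the alkyne, is double in the product.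

Position of the changed group: directly on C6, an atom that gains a bond. In the trimethylsilyl member, silicon is the atom attached to C6, with three methyl groups on it. In the methoxymethyl member, a methylene carbon is attached to C6, and that methylene carries the methoxy oxygen.

Products: each is a cyclobutenone, a four-membered ring of C3, C6, C1 and C9. C9 is the ring ketone carbon, C3 holds the two methyl groups, and C1-C6 is the ring double bond, with hydrogen on C1 and the changed group on C6.

No lower barrier is named where the two lie within 1.0 kcal/mol; each structure is optimised at B3LYP-D3(BJ)/def2-SVP, and the harmonic frequencies are computed on it at the same level; the level B3LYP-D3(BJ)/def2-SVP and the gas phase apply to every barrier here; a barrier means, for both members, the height above the separated molecules; the free energies are for 298.15 K, each molecule taken as an ideal gas at 1 atm; the free energy, unlike the electronic energy, counts that two separate molecules give up free motion to reach one saddle point.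

For the trimethylsilyl member the barrier in electronic energy is 16.9 kcal/mol, for the methoxymethyl member it is 17.8 kcal/mol, a gap of 0.9 kcal/mol: too close to call.

The trimethylsilyl member's barrier stands at 28.7 kcal/mol and the methoxymethyl member's at 30.3 kcal/mol in free energy; the gap is 1.6 kcal/mol, and the lower barrier is the trimethylsilyl member's.

With the change of the kind of energy the trimethylsilyl member's barrier moves by +11.8 kcal/mol and the methoxymethyl member's by +12.5 kcal/mol; the methoxymethyl member's barrier less the trimethylsilyl member's makes a gap of +0.9 kcal/mol before the change and of +1.6 kcal/mol after, a move of 0.7 kcal/mol.

For the 73 pairs counted in this class, which 68 reactions make up, the median size of a barrier's move is 11.6 kcal/mol, that of a gap's move 0.9 kcal/mol; 1.9 kcal/mol or less is the move of eight gaps in ten; of the 62 pairs whose gap is called in electronic energy, the order in free energy is the same in 56, the reverse in none and too close to call in 6; the class's count takes in this pair too.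

If a further pair of this class is in question, the gap in electronic energy carries over to free energy as it is, within 1.9 kcal/mol in eight cases of ten; against a gap's 0.9 kcal/mol, a barrier's own median move is 11.6 kcal/mol: twice as much or more; none of these numbers says how accurate the harmonic treatment is.

This pair's own move of the gap, 0.7 kcal/mol, lies within the 1.9 kcal/mol that covers eight cases of ten; and an order that cannot be called in electronic energy is called in free energy: the lower barrier is the trimethylsilyl member's.

How often such an estimate holds was counted on some computed cases of the class; for further cases it may hold less often.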